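In the reactant `C[N:8](/[C:3](O)=[NH+:9]\[NH-:1])[CH2:6]C` the central carbon C3 carries three substituents: a hydroxyl group, the amine nitrogen N8 and the protonated imine nitrogen N9. N8 is tertiary and bears a methyl group as well as an ethyl group, whose methylene carbon is C6. N9 is drawn with a positive formal charge, one hydrogen and a double bond to C3, and it is joined to the terminal nitrogen N1, which is drawn with one hydrogen and a negative formal charge. The molecule as a whole is neutral, with the two opposite formal charges on neighbouring nitrogens.

The product `C/[N:8]=[C:3](\O)[NH:9][NH:1][CH2:6]C` has the same atoms and no formal charges. The ethyl group now stands on N1. The bond C6-N8 breaks and the bond C6-N1 forms, so the ethyl group is handed from one end of the chain N8, C3, N9, N1 to the other. With that, C3-N8 rises to a double bond, while N9-C3 drops to a single bond. N8 keeps its methyl group, and N9 and N1 each keep their hydrogen. At the saddle point the reacting atoms C6, N8, C3, N9 and N1 form a ring of five atoms, in which the migrating carbon C6 lies between the nitrogen it leaves and the nitrogen it joins.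

The saddle point and the minima on both sides of it were optimised at B3LYP-D3(BJ)/def2-SVP in the gas phase; the remaining levels are single points on those structures. Two things are open. How high is the barrier for passing an alkyl carbon across such a ring? And how far does that number depend on the level at which the energy is evaluated? A convention comes before any energy: unless something else is named, an energy here is an electronic energy at B3LYP-D3(BJ)/def2-SVP in the gas phase, and a barrier is counted from the minimum at the reactant end of the path.

For the climb from the reactant minimum to the saddle point, with the saddle point and the minima on both sides kept as optimised at B3LYP-D3(BJ)/def2-SVP, the barrier in electronic energy above the minimum at the reactant end of the path in the gas phase comes to 39.5 kcal/mol at B3LYP-D3(BJ)/def2-SVP, 40.6 kcal/mol at B3LYP/def2-SVP, 42.7 kcal/mol at M06-2X/def2-TZVP and 41.1 kcal/mol at ωB97M-V/def2-TZVP.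

The reaction energies answer a separate question: how do the two minima stand to each other in energy? The geometry's own level yields a -35.1 kcal/mol reaction energy in electronic energy between the minima at the two ends of the path at B3LYP-D3(BJ)/def2-SVP in the gas phase. The second value is a -37.0 kcal/mol reaction energy in electronic energy between the minima at the two ends of the path at B3LYP/def2-SVP//B3LYP-D3(BJ)/def2-SVP in the gas phase. Next stands a -38.9 kcal/mol reaction energy in electronic energy between the minima at the two ends of the path at M06-2X/def2-TZVP//B3LYP-D3(BJ)/def2-SVP in the gas phase. The fourth value is a -40.2 kcal/mol reaction energy in electronic energy between the minima at the two ends of the path at ωB97M-V/def2-TZVP//B3LYP-D3(BJ)/def2-SVP in the gas phase.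

What remains are the shifts of the barrier against the geometry's own level, taken in the same order. For the migration of C6, going from B3LYP-D3(BJ)/def2-SVP to M06-2X/def2-TZVP//B3LYP-D3(BJ)/def2-SVP, in electronic energy in the gas phase, raises the barrier, counted from the minimum at the reactant end of the path, by 3.1 kcal/mol. For the same migration, going from B3LYP-D3(BJ)/def2-SVP to ωB97M-V/def2-TZVP//B3LYP-D3(BJ)/def2-SVP, in electronic energy in the gas phase, raises the barrier, counted from the minimum at the reactant end of the path, by 1.5 kcal/mol.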